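`[Pd+:6]<-1<-2([c:4]3cc(OC)cc4c3nnn4CC3CC3)(<-[P:1](C)(CC[P:3]2(C)C)C)<-[CH2:2]=[CH:5]1C(OC)=O`

Around Pd6 sit the aryl carbon C4, the alkene carbons C2 and C5, and the phosphorus atoms P1 and P3. The step is drawn as `[Pd+:6]<-1<-2([c:4]3cc(OC)cc4c3nnn4CC3CC3)(<-[P:1](C)(CC[P:3]2(C)C)C)<-[CH2:2]=[CH:5]1C(OC)=O>>[Pd+:6]<-1<-2<-3([C@@H:5]([CH2:2][c:4]14[cH]2c(OC)cc1c4nnn1CC1CC1)C(=O)OC)<-[P:3](CC[P:1]3(C)C)(C)C`. An arrow in the drawing marks a ligand atom that lends electrons to the metal, and neighbouring carbons with arrows are held side-on as one unit. The step is the shift of an aryl carbon from cationic palladium to a bound alkene. C4 belongs to a benzene ring fused to a triazole ring; the benzene ring carries a methoxy group, and a cyclopropylmethyl group sits on a triazole nitrogen. Geometries and energies come from a neural network potential named OrbMol v2. C2 is the terminal methylene carbon of the alkene, and C5 carries a methyl ester. The ligands on Pd6 at the start include bis(dimethylphosphino)ethane. An ethane bridge joins P1 and P3, and each phosphorus also carries methyl groups. The system bears one positive charge, and no counterion was included. This is a single step of the cycle, from a complex treated as already formed. In the drawing C4-C2 forms while Pd6-C2 breaks, Pd6-C4 loosens, Pd6-C5 becomes a σ bond and C5-C2 drops from a double to a single bond. In the end structure, a chain runs from the ring through C2 to C5, and C5 keeps its ester and one hydrogen atom.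

The drawing gives the connections, and the places of the ligands around Pd6 stay open. Which phosphorus atoms lie opposite C4 and C5 on Pd6? On Pd6, C4 lies opposite P1 at the start and C5 opposite P3 at the end; rearranged forms were not examined. Must the alkene turn before C2 can reach C4? The alkene starts near the plane of the other ligands, so no turn from an upright form is in the barrier. Does the ring leave the metal once it has joined C2? The ring that moved stays on Pd6 at the end, side-on through C4 and its neighbour.

How far has C2 travelled towards C4 at the saddle? C4-C2 measures 2.02 Å at the saddle, against 2.70 Å in the reactant form and 1.51 Å in the product form. How firmly does Pd6 hold C4 and C2 along the way? In the reactant form Pd6-C4 is 2.06 Å, at the saddle point 2.13 Å. In the reactant form Pd6-C2 is 2.35 Å, at the transition state 2.33 Å, in the product form 2.78 Å. What happens at the other alkene carbon? At the saddle point Pd6-C5 is 2.13 Å, in the product form 2.10 Å. C5-C2 runs from 1.36 Å through 1.42 Å at the saddle to 1.53 Å. How do the phosphorus atoms respond? Pd6-P3 moves from 2.26 Å in the reactant form to 2.30 Å at the saddle and to 2.36 Å in the product form. Pd6-P1 goes from 2.36 Å through 2.29 Å in the transition structure to 2.26 Å. OrbMol v2 was fitted to ωB97M-V/def2-TZVPD; a small network trained at that level on like steps corrected the electronic energies. The angle C4-Pd6-C5 goes from 106° in the reactant form to 90° at the saddle point. The scale is gas-phase electronic energy, from the starting minimum. The path passes through a saddle point 8.8 kcal/mol above the start. One initial conformer stands behind the barrier. The step ends 14.7 kcal/mol below its start. The product form faces a return barrier of 23.5 kcal/mol.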